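What could the forecaster see? I start there. It had the two drawn structures, the list of bonds that change, the method and the medium. It had no energy, no length, no bond order.

I look at the same drawing. The reactant is `C=[C:4](N)[CH:1](C)[C-:9]=[NH2+:7]`. C9 carries a formal negative charge and N7 a formal positive one. C9 is bonded to C1. C1 bears a methyl group and is bonded to C4. C4 bears an amino group and a terminal methylene end. The product is `C=[C:4](N)/[C:9]([NH2:7])=[CH:1]\C`, with no formal charges. I read off what has to happen. C9-C4 forms. C4-C1 breaks. C9-C1 rises to a double bond. C9-N7 drops to a single bond. C4 moves from one carbon to its neighbour, and C1, C4 and C9 make a three-membered ring at the saddle point, with N7 outside it.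

Now the forecast. The forecaster reasoned that the charge-separated reactant would be high in energy and eager to become neutral. It thought the driving force should be large and the geometric change small. The forecaster concluded that the climb should therefore be an easy one. It expected a transition state that looks like the reactant. The forecaster inferred that C4-C1 would be stretched only moderately there, while C9-C4 should still be the longer of the two.

I turn to the computed geometry, bond by bond. I take the new bond to begin with. The optimised saddle point has C9-C4 measuring 1.71 Å at the transition state. For this distance, the forecast of 2.10 Å for C9-C4 came out 0.39 Å too long. Next the old bond, which starts with C4-C1 measuring 1.52 Å at the reactant end of the path. At the top of the path I find C4-C1 measuring 1.82 Å at the transition state. The forecast of 1.90 Å for C4-C1 came out 0.08 Å too long, which counts as a hit.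

How far along is each bond? I need a convention for that: the charges are IAO charges and the bond orders are of Wiberg's kind, in the IAO basis, at B3LYP-D3(BJ)/def2-SVP. By that count, C9-C4 has made 64% of its change in bond order at the transition state, and C4-C1 has made 46% of its change in bond order. Also, the two forming and breaking bonds have made 55% of their change in bond order on average. On where the saddle point lies, the blind forecast that the transition state would be early does not hold: the saddle point is central.

Now the energy. One more convention: barriers are counted from the minimum at the reactant end of the path; unless something else is named they are given in electronic energy, in the gas phase, at M06-2X/def2-TZVP//B3LYP-D3(BJ)/def2-SVP. I check the end point of the path, and the calculation gives a reaction energy of -32.4 kcal/mol in electronic energy between the minima at the two ends of the path at M06-2X/def2-TZVP//B3LYP-D3(BJ)/def2-SVP in the gas phase. How high is the climb? I look at another functional for comparison and get a 42.0 kcal/mol barrier in electronic energy above the minimum at the reactant end of the path at ωB97M-V/def2-TZVP//B3LYP-D3(BJ)/def2-SVP in the gas phase. The number I want is a 40.0 kcal/mol barrier in electronic energy above the minimum at the reactant end of the path at M06-2X/def2-TZVP//B3LYP-D3(BJ)/def2-SVP in the gas phase. Against that value, the blind forecast of 15.0 kcal/mol for the barrier in electronic energy above the minimum at the reactant end of the path at M06-2X/def2-TZVP//B3LYP-D3(BJ)/def2-SVP in the gas phase came out 25.0 kcal/mol too low.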